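`O=[C:8]1[CH2:6][C:9](Cl)=[C:2](Cl)[CH2:1][O:4]1>>O=[C:8]=[O:4].Cl[C:9](=[CH2:6])[C:2](Cl)=[CH2:1]`

`O=[C:8]1[CH2:6][C:9](c2cccc(Cl)c2)=[C:2](Cl)[CH2:1][O:4]1>>O=[C:8]=[O:4].Clc1cccc([C:9](=[CH2:6])[C:2](Cl)=[CH2:1])c1`

As drawn, from left to right, either reaction is a retro-hetero-Diels-Alder loss of carbon dioxide from a 3,6-dihydro-2-pyranone to a diene.

The single change between the two structures is the group on C9: a chlorine atom in the chloro member, a 3-chlorophenyl group in the 3-chlorophenyl member, bound to C9 through a carbon of its benzene ring. All else in the two drawings is the same. Each reactant is a six-membered cyclic ester whose ring runs C8, C6, C9, C2, C1, O4. C8 is the carbonyl carbon and carries an oxygen outside the ring; O4 is the ring oxygen bound to it. C6 and C1 are methylene carbons, and C9 and C2 share the ring's carbon-carbon double bond. C2 bears a chlorine atom in both members.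

In both reactions two bonds break, C6-C8 and C1-O4, and the ring opens into two molecules. C6-C9 rises to a double bond, C2-C1 rises to a double bond, and C9-C2 drops to a single bond. O4-C8 rises to a double bond.

The varied group therefore stands on an atom that keeps all its neighbours. Neither broken bond touches C9, yet C9 is bonded directly to C6, which loses its bond to C8, and both ring bonds of C9 change order.

The products are carbon dioxide, made of C8, O4 and the carbonyl oxygen, and a diene with the chain C6, C9, C2, C1, which carries the varied group on C9 and chlorine on C2.

Both levels use one set of geometries, optimised at B3LYP-D3(BJ)/def2-SVP; no lower barrier is named where the two lie within 1.0 kcal/mol; every barrier below is an electronic energy in the gas phase; either member's barrier starts from the reactant at its lowest located minimum. At B3LYP-D3(BJ)/def2-SVP the calculation gives 42.2 kcal/mol for the chloro member and 39.4 kcal/mol for the 3-chlorophenyl member; between the two lies a gap of 2.8 kcal/mol, the 3-chlorophenyl member being the lower. The barriers at B3LYP-D3(BJ)/def2-TZVP are 39.5 kcal/mol for the chloro member and 36.6 kcal/mol for the 3-chlorophenyl member, a gap of 2.9 kcal/mol with the 3-chlorophenyl member as the lower. The barriers move by -2.7 kcal/mol for the chloro member and by -2.8 kcal/mol for the 3-chlorophenyl member between B3LYP-D3(BJ)/def2-SVP and B3LYP-D3(BJ)/def2-TZVP; the 3-chlorophenyl member's barrier less the chloro member's makes a gap of -2.8 kcal/mol before the change and of -2.9 kcal/mol after, a move of 0.1 kcal/mol. Taking the counted pairs of the class together, 387 pairs of 306 reactions, a gap moves by 0.4 kcal/mol in the median where a barrier moves by 3.0 kcal/mol (sizes alone), and by 0.8 kcal/mol or less in eight pairs of ten; 267 of the pairs have a gap that is called at B3LYP-D3(BJ)/def2-SVP: at B3LYP-D3(BJ)/def2-TZVP the order is kept in 244 of these, turned round in none and too close to call in 23; this pair is one of those counted. Where a further pair of the class comes in, the gap at B3LYP-D3(BJ)/def2-TZVP is estimated as the gap at B3LYP-D3(BJ)/def2-SVP, plus or minus 0.8 kcal/mol in eight cases of ten; against a gap's 0.4 kcal/mol, a barrier's own median move is 3.0 kcal/mol: twice as much or more; the 0.8 kcal/mol comes from the spread of the gaps' moves and says nothing of the error of either level. This pair's own move of the gap, 0.1 kcal/mol, lies within the 0.8 kcal/mol that covers eight cases of ten; and the order stands: the lower barrier is the 3-chlorophenyl member's at B3LYP-D3(BJ)/def2-SVP and at B3LYP-D3(BJ)/def2-TZVP.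

How often such an estimate holds was counted on some computed cases of the class; for further cases it may hold less often.

Outside that comparison, on the same geometries, the more reliable ωB97M-V/def2-TZVP gives barriers of 47.9 kcal/mol for the chloro member and 45.5 kcal/mol for the 3-chlorophenyl member.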